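The diene `CC/[CH:6]=[CH:3]/[CH:1]=[CH2:9]` carries an ethyl group on its terminal carbon C6, while its other terminus, C9, is a bare methylene end. The dienophile `C[C:2]([N+](=O)[O-])=[CH2:4]` bears a methyl group and the nitro group on C2, and its C4 is a methylene end as well. One end of each molecule is substituted and the other is not. The reaction as drawn is `CC/[CH:6]=[CH:3]/[CH:1]=[CH2:9].C[C:2]([N+](=O)[O-])=[CH2:4]>>CC[C@H:6]1[CH:3]=[CH:1][CH2:9][CH2:4][C@:2]1(C)[N+](=O)[O-]`. As drawn, from left to right, this step is a Diels-Alder reaction. Two new bonds form, C9-C4 and C6-C2, and they close a six-membered ring in the product. Within that ring, C1-C3 rises to a double bond, whereas C9-C1, C3-C6 and C4-C2 each drop to a single bond. The ethyl group stays on C6, now bonded directly to C2, which keeps its methyl and nitro groups.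

The transition state has an exo shape, with nitro as the reference group, and there the reacting atoms form a ring of six atoms. Its geometry and those of the minima on both sides were optimised at B3LYP-D3(BJ)/def2-SVP; M06-2X/6-31G(d) and ωB97X-D/def2-SVP are single points on those geometries. What does each of these two single-point levels do to the barrier of the geometry's own level? How high is the barrier at each of the three? And what energy separates the two sides of the step at each?

The level is B3LYP-D3(BJ)/def2-SVP in the gas phase, the energies are given in electronic energy and a barrier is counted from the separated molecules, unless something else is named. For the first single-point level, set against B3LYP-D3(BJ)/def2-SVP, M06-2X/6-31G(d)//B3LYP-D3(BJ)/def2-SVP raises the barrier, counted from the separated molecules, by 2.8 kcal/mol; both barriers are in electronic energy in the gas phase. For the second, set against B3LYP-D3(BJ)/def2-SVP, ωB97X-D/def2-SVP//B3LYP-D3(BJ)/def2-SVP raises the barrier, counted from the separated molecules, by 4.4 kcal/mol; both barriers are in electronic energy in the gas phase. Turning to the barriers themselves, the barrier in electronic energy above the separated molecules in the gas phase, always with the saddle point and the minima on both sides as optimised at B3LYP-D3(BJ)/def2-SVP, comes to 6.7 kcal/mol at B3LYP-D3(BJ)/def2-SVP, 9.5 kcal/mol at M06-2X/6-31G(d) and 11.1 kcal/mol at ωB97X-D/def2-SVP.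

The two ends of the path remain, the separate diene and dienophile on one side and the ring product on the other. The step has a reaction energy that comes to -45.8 kcal/mol between the separate, relaxed molecules of the two sides, in electronic energy at B3LYP-D3(BJ)/def2-SVP in the gas phase. Next comes a reaction energy that comes to -52.8 kcal/mol between the separate, relaxed molecules of the two sides, in electronic energy at M06-2X/6-31G(d)//B3LYP-D3(BJ)/def2-SVP in the gas phase. Then comes a reaction energy that comes to -54.0 kcal/mol between the separate, relaxed molecules of the two sides, in electronic energy at ωB97X-D/def2-SVP//B3LYP-D3(BJ)/def2-SVP in the gas phase. Outside that comparison, ωB97M-V/def2-TZVP, which benchmarks usually find more accurate, gives this step a barrier of 15.0 kcal/mol and a reaction energy of -47.5 kcal/mol on the same geometries.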